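Let us begin with what you can read off the structures, and with what sits on the atoms that react: `[CH:2]#[N+:7][NH-:5].C[C:8](C)=[CH:1]C#N>>C[C:8]1(C)[NH:5][N:7]=[CH:2][C@H:1]1C#N`. As drawn, from left to right, this step is a 1,3-dipolar cycloaddition of a nitrile imine to an alkene.

What do you see on the nitrile imine? It is a chain of three atoms: C2, N7 and N5. C2 carries one hydrogen and is joined to N7 by a triple bond. N7 carries no hydrogen and bears the formal positive charge. N5 carries one hydrogen and bears the formal negative charge.

And the alkene? Its double bond runs between C1 and C8. C8 carries two methyl groups and no hydrogen. C1 carries one hydrogen and the cyano group.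

Which atoms become bonded? Read the labels across the arrow. C2, at the carbon end of the chain, is bonded on the right to C1, the alkene carbon with the cyano group: C2-C1 forms. N5, at the nitrogen end of the chain, is bonded on the right to C8, the alkene carbon with the two methyl groups: N5-C8 forms. What happens to the multiple bonds? C2-N7 drops to a double bond, and C1-C8 drops to a single bond.

What is new on the right of the arrow? You now have a neutral five-membered ring with its two nitrogens side by side. C2 and N5 each keep their hydrogen, C8 keeps its two methyl groups, and C1, drawn as a stereocentre, keeps its hydrogen and the cyano group.

Geometries from B3LYP-D3(BJ)/def2-SVP; on them electronic energies in the gas phase, barriers from the separated molecules. At B3LYP-D3(BJ)/def2-SVP this step's barrier is 5.4 kcal/mol, at B3LYP-D3(BJ)/def2-TZVP 8.1 kcal/mol: a move by +2.7 kcal/mol. Its class, 173 steps computed alike, has a median of +2.6 kcal/mol for that change, with eight of ten from +2.1 kcal/mol to +3.9 kcal/mol: this step lies inside that span. What to allow for on a next step of this class computed alike: 1.3 kcal/mol around the barrier at B3LYP-D3(BJ)/def2-SVP with the class's median added, as in eight of ten or more of these steps. On this step itself 5.4 kcal/mol with the median added gives 8.0 kcal/mol, 0.1 kcal/mol from the 8.1 kcal/mol at B3LYP-D3(BJ)/def2-TZVP: within that allowance.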